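`C[c:5]1[n:4][n:9](-c2cccc(-c3ccoc3)c2)[c:3](=O)[o:6]1`

How far along its path does the saddle point of this step lie, how does that position go with the reaction energy, and does this step go with its class?

As drawn, C5 carries a methyl group, N9 carries an aryl group, and C3 carries a carbonyl oxygen that stands outside the ring and bears no label. The two other labelled atoms, N4 and O6, carry no substituent. The aryl group is a benzene ring bonded to N9, and a furan ring sits at the meta position to that bond. No atom of the furan ring bears a label.

The step as drawn is `C[c:5]1[n:4][n:9](-c2cccc(-c3ccoc3)c2)[c:3](=O)[o:6]1>>C[C:5]#[N+:4][N-:9]c1cccc(-c2ccoc2)c1.O=[C:3]=[O:6]`.

As drawn, from left to right, this step is a loss of carbon dioxide from a 1,3,4-oxadiazol-2(3H)-one to a nitrile imine.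

The reactant `C[c:5]1[n:4][n:9](-c2cccc(-c3ccoc3)c2)[c:3](=O)[o:6]1` is a neutral molecule with a five-membered ring. Going round that ring, C5 is joined by a double bond to N4, N4 by a single bond to N9, N9 by a single bond to C3, C3 by a single bond to O6, and O6 by a single bond back to C5. The methyl group and the aryl group are attached outside the ring, and both stay on their atoms in the step: the methyl group on C5, the aryl group on N9.

Two bonds break, C5-O6 and N9-C3. No new bond forms between atoms that were apart in the reactant. The ring is cut in two places, so two molecules result. One piece holds C3, O6 and the carbonyl oxygen. In it C3-O6 rises to a double bond, which gives carbon dioxide, `O=C=O`. The other piece holds the methyl group, C5, N4, N9 and the aryl group. In it C5-N4 rises to a triple bond, and N4-N9 is drawn as a single bond on both sides of the reaction. This second product, `C[C:5]#[N+:4][N-:9]c1cccc(-c2ccoc2)c1`, is an open chain with a formal positive charge on N4 and a formal negative charge on N9.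

What remains to be asked is how far C5-O6 and N9-C3 have come at the saddle point.

How far a bond has come means the share that it has made of its change in Wiberg bond order between the path's two ends; energies are electronic, at B3LYP-D3(BJ)/def2-SVP, in the gas phase, counted from the minimum at the reactant end of the path. This step's barrier is 54.0 kcal/mol and its reaction energy +38.3 kcal/mol. At the saddle point C5-O6 measures 2.31 Å (bond order 0.14) and N9-C3 measures 1.76 Å (bond order 0.54). 70%: so far, on the mean, the two breaking bonds have come at the saddle point; over 44 steps of the class, computed alike, the median is 70%, and the middle eight tenths run from 68% to 70%: this step lies at the upper edge of that span, within a point of its end. Halved at the median of their reaction energies, +37.1 kcal/mol, these steps show a median of 70% at the saddle points of the less uphill half and of 70% in the other half: within a point of each other: in this class the two halves do not part; this step is of the more uphill half. Three classes computed alike, in the order of their median reaction energies, each with that median and with the median of how far the bonds have come at its saddle points: a 1,3-dipolar cycloaddition of a nitrile sulfide to an alkene, 662 steps: -34.8 kcal/mol, 27%; a Diels-Alder reaction of a 2-pyrone with an alkene, 32 steps: -13.6 kcal/mol, 40%; this step's class, 44 steps: +37.1 kcal/mol, 70%. Over the steps of this step's class the bond in C5-O6's place is the further along at the saddle point in 98 of every 100, the one in N9-C3's place in 0; in 2 the two are level or no call can be made; in this step C5-O6 is the further along. Eight of ten or more of the steps of this step's class keep within 2 points of its median; allow for as much on a next step of the class. At the more reliable ωB97M-V/def2-TZVP the median reaction energy for the 1,3-dipolar cycloaddition of a nitrile sulfide to an alkene would be about -45 kcal/mol in place of -34.8 kcal/mol. At ωB97M-V/def2-TZVP the median reaction energy for the Diels-Alder reaction of a 2-pyrone with an alkene would be about -21 kcal/mol in place of -13.6 kcal/mol.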